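Student: Given only the two drawn molecules, how high is the barrier to this ring closure, and what does the transition state look like?

Let us begin where a forecaster began who had nothing but the drawings. The forecaster thought at once of a cycloaddition in which a linear three-atom unit would add across the ring double bond of the imide. It reasoned that the two new bonds should be made in the same step. The forecaster argued that the carbon end of the three-atom unit should carry the orbital weight that matters here, so the carbon-carbon contact was expected to be the tighter one at the saddle point. It mistook the oxygen end for the weaker nucleophile, though in a nitrile oxide like this one the oxygen is the more nucleophilic end, and on that mistaken premise the carbon-oxygen contact was expected to be the wider one. The forecaster assumed that the two carbonyl groups flanking the double bond would be equivalent, so any unevenness should come from the three-atom unit alone. On the energy, the forecaster judged that additions of this kind should be facile and that the methyl group should add hardly any hindrance. It reasoned that counting from the complex of the two molecules would mean that part of the cost of bringing them together should already be paid. The forecaster pictured a strongly exergonic reaction, and it concluded that the saddle point should lie near the reactant side of the path with both new bonds still long.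

Now the structures themselves, with names that we can keep: partner A is `C[C:7]#[N+:2][O-:3]`, which bears N2, O3 and C7, and partner B is `C=CCN1C(=O)[CH:4]=[CH:6]C1=O`, which bears C4 and C6. The whole change, with labels, is `C[C:7]#[N+:2][O-:3].C=CCN1C(=O)[CH:4]=[CH:6]C1=O>>C=CCN1C(=O)[C@@H:4]2[C:7](C)=[N:2][O:3][C@@H:6]2C1=O`. Reading the drawings, C7-C4 forms and O3-C6 forms, and the product `C=CCN1C(=O)[C@@H]2C(C)=NO[C@@H]2C1=O` carries a new five-membered ring fused to the imide ring. The allyl group on the imide nitrogen is drawn the same on both sides of the arrow. At the saddle point the reacting atoms form a ring of five atoms, and the path has a single stage.

The geometry comes next, one contact at a time. The optimised saddle point has C7-C4 measuring 2.17 Å at the transition state, against C7-C4 measuring 1.52 Å at the product end of the path. On that carbon-carbon distance, the blind forecast of 2.20 Å for C7-C4 at the transition state was 0.03 Å too long, which counts as a hit. The other contact appears as O3-C6 measuring 2.26 Å, and the finished ring shows O3-C6 measuring 1.44 Å at the product end of the path. The blind forecast of 2.40 Å for O3-C6 at the transition state was 0.14 Å too long, which counts as a hit.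

Lengths alone do not tell how much bonding is there, so we turn to bond orders. A word on definitions: the bond orders are of Wiberg's kind, in the IAO basis and the charges are IAO charges, at B3LYP-D3(BJ)/def2-SVP. For the two new bonds, the bond order of C7-C4 at the transition state, 0.31, is larger than that of O3-C6, 0.24. Set against the finished product, C7-C4 has covered 32% of the way to its product bond order at the transition state, and O3-C6 has covered 25% of the way to its product bond order. The bonds inside the two molecules have answered as well: the calculation finds C7-N2 with a bond order of 2.11, C4-C6 with a bond order of 1.54 and N2-O3 with a bond order of 1.40. For the forming pair as a whole, the two forming bonds have made 28% of their change in bond order on average. As to where the saddle point lies on the path, the blind forecast that the transition state would be early holds: the transition state is early.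

Only now do we need energies, and their convention has to be fixed: what follows is free energy (low modes after Grimme, 1 atm) at ωB97X-D/def2-TZVP on geometries from B3LYP-D3(BJ)/def2-SVP in the gas phase wherever nothing else is named, with each barrier counted from the complex of the two partners. Between the two ends of the path the calculation gives a reaction energy in free energy (low modes after Grimme, 1 atm) between the minima at the two ends of the path at ωB97X-D/def2-TZVP//B3LYP-D3(BJ)/def2-SVP in the gas phase that comes to -33.3 kcal/mol. You may also ask what it costs each molecule to reach its shape at the saddle point. Here the 18.4 kcal/mol of electronic energy to distort partner A, the 5.0 kcal/mol of electronic energy to distort partner B and the electronic interaction energy of -20.8 kcal/mol between them add up to the barrier of 2.6 kcal/mol in electronic energy above the separated molecules at B3LYP-D3(BJ)/def2-SVP in the gas phase. That number is of another kind and from another starting point than the one you asked about. For your question, the climb out of the complex comes out as an 18.1 kcal/mol barrier in free energy (low modes after Grimme, 1 atm) above the complex of the two partners at ωB97X-D/def2-TZVP//B3LYP-D3(BJ)/def2-SVP in the gas phase. Concerning this height, the blind forecast of 17.0 kcal/mol for the barrier in free energy (low modes after Grimme, 1 atm) above the complex of the two partners at ωB97X-D/def2-TZVP//B3LYP-D3(BJ)/def2-SVP in the gas phase was 1.1 kcal/mol too low, which counts as a hit.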